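Let us start at the reactant end of the path, with the ring exactly as drawn. Here is the whole reaction, and I want you to read it from left to right: `O=[c:4]1[o:5][c:8](-c2ccc(C3CC3)s2)[n:2][s:7]1>>O=[C:4]=[O:5].c1cc([C:8]#[N+:2][S-:7])sc1C1CC1`. As drawn, from left to right, this step is a loss of carbon dioxide from a 1,3,4-oxathiazol-2-one to a nitrile sulfide.

Now count the ring atoms with me. You have a five-membered ring made of C4, O5, C8, N2 and S7. C4 carries an exocyclic oxygen as a carbonyl group and is joined to both O5 and S7. C8 sits between O5 and N2, and it bears a thiophene ring, which in turn carries a cyclopropyl group. N2 links C8 to S7, and that nitrogen-sulfur bond completes the ring.

Compare the two sides of the arrow. Two bonds break: C8-O5 and S7-C4. The atoms C4 and O5 leave with the exocyclic oxygen as carbon dioxide, and C4-O5 rises to a double bond there. The other product keeps the thiophene ring on C8, with C8 and N2 joined by a triple bond. In that product N2 carries a positive formal charge and S7 a negative one. Two questions stay open, and I will put each one where the path reaches it.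

You need two conventions for the walk along the path. What follows is electronic energy at B3LYP-D3(BJ)/def2-SVP in the gas phase wherever nothing else is named, with each barrier counted from the minimum at the reactant end of the path. Also, the bond orders are of Wiberg's kind, in the IAO basis.

Keep your eye on the atoms C8, O5, S7 and C4: 2% into the stretch of the path in which the bonds change, the electronic energy at B3LYP-D3(BJ)/def2-SVP in the gas phase stands at 8.0 kcal/mol above the minimum at the reactant end of the path; C8-O5 is 1.47 Å long (bond order 0.94), S7-C4 is 1.85 Å long (0.97).

Where does the transition state lie? The transition state comes at 48% of the stretch of the path in which the bonds change. The two breaking bonds have made 61% of their change in bond order at the transition state, on average: by that measure (under 40% early, over 60% late) it is late; where it lies on the way, in per cent of the stretch, is another measure.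

How high is the saddle point? The calculation gives a barrier in electronic energy above the minimum at the reactant end of the path at B3LYP-D3(BJ)/def2-SVP in the gas phase that comes to 33.6 kcal/mol. Beside it stands a barrier in electronic energy above the minimum at the reactant end of the path at ωB97M-V/def2-TZVP//B3LYP-D3(BJ)/def2-SVP in the gas phase that comes to 41.3 kcal/mol.

Now for the second question, and you should have your answer ready for both labels. Do C8-O5 and S7-C4 change together or one after the other? Along the path C8-O5 changes before S7-C4. C8-O5 reaches half of its change at 32% of the stretch of the path in which the bonds change, and S7-C4 reaches half of its change at 50% of that stretch. At the transition state, C8-O5 is further along than S7-C4. The path has a single stage.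

Past the saddle point, look again at O5 and S7: 74% into the stretch of the path in which the bonds change, the electronic energy at B3LYP-D3(BJ)/def2-SVP in the gas phase stands at 27.5 kcal/mol above the minimum at the reactant end of the path; C8-O5 is 2.31 Å long (bond order 0.06), S7-C4 is 2.43 Å long (0.26).

The point at 74% of that stretch is not the path's end: its energy stands 19.7 kcal/mol above the minimum at the product end of the path. For the step as a whole you get a 7.8 kcal/mol reaction energy in electronic energy between the minima at the two ends of the path at B3LYP-D3(BJ)/def2-SVP in the gas phase. With the geometries unchanged, a better level, ωB97M-V/def2-TZVP, gives this step a reaction energy of +17.7 kcal/mol.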